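`Cl[C:2]([CH:6]=[CH2:1])=[CH2:3].CO/[CH:9]=[CH:8]/C=O`

Two new bonds have to be made, C1-C9 and C3-C8, and no bond is broken outright. They join the diene `[CH2:1]=[CH:6][C:2](=[CH2:3])Cl` through its two methylene ends to the alkene carbons of `CO/[CH:9]=[CH:8]/C=O`. In the drawn structures C1-C6 drops to a single bond, C2-C3 drops to a single bond and C9-C8 drops to a single bond, while C6-C2 rises to a double bond. The product `CO[C@@H]1CC=C(Cl)C[C@H]1C=O` holds a ring of six atoms. At the saddle point the reacting atoms form a ring of six atoms, endo, with the diene s-cis.

How high is the barrier, and which of its several values is meant? A convention comes before any value: barriers are counted from the separated molecules; unless something else is named they are given in electronic energy, in the gas phase, at ωB97M-V/def2-TZVP//B3LYP-D3(BJ)/def2-SVP. For this saddle point the calculation finds a barrier in electronic energy above the separated molecules at ωB97M-V/def2-TZVP//B3LYP-D3(BJ)/def2-SVP in the gas phase that comes to 25.4 kcal/mol.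

What does the motion of the nuclei add? Zero-point energy is the vibrational energy that a molecule keeps even in its lowest vibrational state. With it included, the result is a barrier in electronic energy with zero-point energy above the separated molecules at ωB97M-V/def2-TZVP//B3LYP-D3(BJ)/def2-SVP in the gas phase that comes to 26.7 kcal/mol.

What follows for the enthalpy? Here the thermal terms enter, and going from electronic energy to enthalpy at B3LYP-D3(BJ)/def2-SVP in the gas phase moves the barrier, counted from the separated molecules, by 0.6 kcal/mol, which counts as about the same.

How does the picture look in free energy? The computed frequencies lead to a barrier in free energy (harmonic, 1 atm) above the separated molecules at ωB97M-V/def2-TZVP//B3LYP-D3(BJ)/def2-SVP in the gas phase that comes to 40.1 kcal/mol.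

Does the treatment of the low modes matter? Handled after Grimme, they lead to a barrier in free energy (low modes after Grimme, 1 atm) above the separated molecules at ωB97M-V/def2-TZVP//B3LYP-D3(BJ)/def2-SVP in the gas phase that comes to 40.6 kcal/mol.

What does the standard state do? With the harmonic treatment kept, going from electronic energy to free energy (harmonic, 1 M) at B3LYP-D3(BJ)/def2-SVP in the gas phase raises the barrier, counted from the separated molecules, by 12.9 kcal/mol. With both changes made, the optimised structures yield a barrier in free energy (low modes after Grimme, 1 M) above the separated molecules at ωB97M-V/def2-TZVP//B3LYP-D3(BJ)/def2-SVP in the gas phase that comes to 38.7 kcal/mol.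

What do other levels of theory say about the same geometries? Side by side, keeping the structures of the saddle point and of the minima on both sides as B3LYP-D3(BJ)/def2-SVP gave them, the barrier in electronic energy above the separated molecules in the gas phase is 18.8 kcal/mol at B3LYP-D3(BJ)/def2-SVP, 22.3 kcal/mol at M06-2X/6-311+G(d,p), 19.7 kcal/mol at M06-2X/6-31G(d), 16.7 kcal/mol at PBE0-D3(BJ)/def2-SVP and 25.4 kcal/mol at ωB97M-V/def2-TZVP.

How does each stand against the level that produced the geometry? For one functional, going from B3LYP-D3(BJ)/def2-SVP to PBE0-D3(BJ)/def2-SVP//B3LYP-D3(BJ)/def2-SVP, in electronic energy in the gas phase, lowers the barrier, counted from the separated molecules, by 2.2 kcal/mol. With the second functional in its first basis, going from B3LYP-D3(BJ)/def2-SVP to M06-2X/6-31G(d)//B3LYP-D3(BJ)/def2-SVP, in electronic energy in the gas phase, moves the barrier, counted from the separated molecules, by 0.9 kcal/mol, which counts as about the same. In its other basis, going from B3LYP-D3(BJ)/def2-SVP to M06-2X/6-311+G(d,p)//B3LYP-D3(BJ)/def2-SVP, in electronic energy in the gas phase, raises the barrier, counted from the separated molecules, by 3.5 kcal/mol.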